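`Fc1ccccc1[C:5]#[N+:8][O-:1].COC(=O)[C:2]#[C:4]C(F)(F)F`

The bonds C5-C4 and O1-C2 have to be made in `Fc1ccccc1[C:5]#[N+:8][O-:1].COC(=O)[C:2]#[C:4]C(F)(F)F>>COC(=O)[c:2]1[o:1][n:8][c:5](-c2ccccc2F)[c:4]1C(F)(F)F`; what, if anything, has to be broken?

As drawn, from left to right, this step is a 1,3-dipolar cycloaddition of a nitrile oxide to an alkyne.

What is each molecule on the left? The first, `[O-:1][N+:8]#[C:5]c1ccccc1F`, carries the nitrile oxide unit as a chain of three atoms: C5 is triple-bonded to N8, and N8 is single-bonded to O1. N8 bears a formal positive charge and O1 a formal negative charge. The second, `COC(=O)[C:2]#[C:4]C(F)(F)F`, is the alkyne, and its triple bond joins C2 to C4.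

What stands on the right? There is one molecule, `COC(=O)[c:2]1[o:1][n:8][c:5](-c2ccccc2F)[c:4]1C(F)(F)F`, an isoxazole. Its five-membered ring runs from O1 to N8, on to C5 and C4, then to C2 and back to O1. The ring is drawn aromatic, and the product carries no formal charges.

What has become of the multiple bonds of the left side? No link between two labelled atoms is severed outright. The triple bond between C5 and N8 and the triple bond between C4 and C2 are both gone as triple bonds, and each pair of atoms stays joined by a bond of the aromatic ring.

What sits at the reacting atoms? C5 carries a phenyl ring, and fluorine stands on the ring carbon next to the one attached to C5. C2, the new partner of O1, carries a methyl ester group through its carbonyl carbon. C4, the new partner of C5, carries a trifluoromethyl group. N8 and O1 carry no substituent.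

A reaction energy is the difference between the separate, relaxed molecules of the two sides; the geometries come from B3LYP-D3(BJ)/def2-SVP and stay the same at both levels; the comparison is of electronic energies in the gas phase.

For this step the calculation gives a reaction energy of -84.1 kcal/mol at B3LYP-D3(BJ)/def2-SVP and of -76.2 kcal/mol at B3LYP-D3(BJ)/def2-TZVP; that is a shift of +7.9 kcal/mol.

In this class, with 231 steps counted, the median shift is +6.5 kcal/mol and eight of ten fall between +5.4 kcal/mol and +7.7 kcal/mol; this step, one of those counted, lies over that span.

With a further step of this class in hand, add 6.5 kcal/mol to its reaction energy at B3LYP-D3(BJ)/def2-SVP to estimate the one at B3LYP-D3(BJ)/def2-TZVP, with a margin of 1.2 kcal/mol, that span's farthest reach from its median; such a margin covers the move from one level to the other and says nothing of the error left at the second.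

On this step: -84.1 kcal/mol plus 6.5 kcal/mol gives -77.6 kcal/mol, against -76.2 kcal/mol at B3LYP-D3(BJ)/def2-TZVP; 1.4 kcal/mol apart, outside the margin. B3LYP-D3(BJ)/def2-TZVP puts this step's reaction energy too high: on the same geometries ωB97M-V/def2-TZVP gives -88.5 kcal/mol.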